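Student: I have an azide on an oxazole ring; what does this step do to its atoms, and how should I treat its barrier?

Tutor: Look at the groups on the reacting atoms in the drawing: `c1c[n:2][c:4]([N:7]=[N+:8]=[N-:3])o1>>c1c[n:2]2[n:3][n:8][n:7][c:4]2o1`. As drawn, from left to right, this step is an azide-tetrazole ring closure. In the reactant, a five-membered oxazole ring carries the azide group on C4 through N7, and C4 stands between N2 and the ring oxygen. The azide chain runs N7, N8, N3, with a formal positive charge on N8 and a formal negative charge on the terminal N3. In the product, N2-N3 forms, which closes a second five-membered ring of N2, N3, N8, N7 and C4, fused to the first along C4-N2. Both formal charges are gone. With the bonds drawn out, C4-N7 gains double-bond character, and C4-N2 and N7-N8 each drop to a single bond.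

All barriers rest on electronic energies from B3LYP-D3(BJ)/def2-SVP; nothing was optimised in a solvent model: the gas-phase geometries are kept, and the energy in such a model is computed on them as they are; the zero of every barrier is the reactant at its lowest located minimum. From the gas phase to a conductor-like polarizable continuum model of acetonitrile this step's barrier goes from 29.5 kcal/mol to 28.5 kcal/mol; the shift with the change of medium is -1.0 kcal/mol. Taking the 414 counted steps of the class together, a median shift of -1.2 kcal/mol is found, and a span of -1.8 kcal/mol to -0.5 kcal/mol for eight of ten; this step, itself counted, lies within that span. Should a further step of the class come up, its barrier in the gas phase less 1.2 kcal/mol stands for the one in the conductor-like model of acetonitrile, in most cases within 0.7 kcal/mol (so far does the span reach from its median); the margin is as wide as the shift scatters in the class and says nothing of a model's accuracy; the margin of this class is larger than half of its median shift (0.7 kcal/mol against 1.2 kcal/mol): in eight of ten counted steps the barrier shifts the same way, by -1.8 kcal/mol at one end and -0.5 kcal/mol at the other. With this step's own numbers the rule reads 29.5 kcal/mol less 1.2 kcal/mol, or 28.3 kcal/mol; computed in the conductor-like model of acetonitrile, the barrier is 28.5 kcal/mol, so that 0.2 kcal/mol lies between the two, inside the margin; with nothing taken off the gap would be 1.0 kcal/mol.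

How often such an estimate holds was counted on some computed cases of the class; for further cases it may hold less often.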